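The step `CC(C)/[C:8](=[CH:9]\COC[CH:7]=[CH2:3])[CH:5]=[CH2:6]>>CC(C)[C:8]1=[CH:5][CH2:6][CH2:3][C@@H:7]2COC[C@H:9]21` has to make two new bonds, C9-C7 and C6-C3. In the same step C9-C8, C5-C6 and C7-C3 each drop to a single bond, and C8-C5 rises to a double bond. As drawn, from left to right, this step is an intramolecular Diels-Alder reaction. The reactant carries two conjugated double bonds, C9-C8 and C5-C6, linked through C8-C5, with an isopropyl group on C8. An ether tether, two methylene groups around one oxygen atom, runs from C9 to C7, and C7-C3 is the double bond at its other end. In the drawn product, a six-membered carbocycle shares an edge with a five-membered ring that holds the oxygen atom.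

The saddle point and the minima on both sides were optimised at B3LYP-D3(BJ)/def2-SVP in the gas phase, and at the saddle point the ring fusion is trans. Every other level named below is a single point on those structures. How far does each of these levels stand from the geometry's own? How high is the barrier at each of them? And what reaction energy does each give for the step?

Unless something else is named, barriers are counted from the reactant at its lowest located minimum and given in electronic energy, in the gas phase, at B3LYP-D3(BJ)/def2-SVP. The first level differs from the geometry's own in basis set and in dispersion term: from B3LYP-D3(BJ)/def2-SVP to B3LYP/6-31G(d)//B3LYP-D3(BJ)/def2-SVP the barrier, counted from the reactant at its lowest located minimum, rises by 3.5 kcal/mol; both barriers are in electronic energy in the gas phase. The second differs from it in basis set alone: from B3LYP-D3(BJ)/def2-SVP to B3LYP-D3(BJ)/6-31G(d)//B3LYP-D3(BJ)/def2-SVP the barrier, counted from the reactant at its lowest located minimum, moves by 0.7 kcal/mol: the two values count as about the same; both barriers are in electronic energy in the gas phase. The third also differs in basis set alone: from B3LYP-D3(BJ)/def2-SVP to B3LYP-D3(BJ)/def2-TZVP//B3LYP-D3(BJ)/def2-SVP the barrier, counted from the reactant at its lowest located minimum, rises by 1.2 kcal/mol; both barriers are in electronic energy in the gas phase. The last two levels bring another functional. On the basis set of the geometry's own level, from B3LYP-D3(BJ)/def2-SVP to ωB97X-D/def2-SVP//B3LYP-D3(BJ)/def2-SVP the barrier, counted from the reactant at its lowest located minimum, rises by 3.4 kcal/mol; both barriers are in electronic energy in the gas phase. On the basis set of the third level, from B3LYP-D3(BJ)/def2-SVP to ωB97X-D/def2-TZVP//B3LYP-D3(BJ)/def2-SVP the barrier, counted from the reactant at its lowest located minimum, rises by 4.7 kcal/mol; both barriers are in electronic energy in the gas phase.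

As for the barriers themselves, keeping the structures of the saddle point and of the minima on both sides as B3LYP-D3(BJ)/def2-SVP gave them, the barrier in electronic energy above the reactant at its lowest located minimum in the gas phase is 20.4 kcal/mol at B3LYP-D3(BJ)/def2-SVP, 23.9 kcal/mol at B3LYP/6-31G(d), 19.7 kcal/mol at B3LYP-D3(BJ)/6-31G(d), 21.6 kcal/mol at B3LYP-D3(BJ)/def2-TZVP, 23.8 kcal/mol at ωB97X-D/def2-SVP and 25.1 kcal/mol at ωB97X-D/def2-TZVP.

Formation of the two-ring product comes with a -37.5 kcal/mol reaction energy at B3LYP-D3(BJ)/def2-SVP in the gas phase, in electronic energy, between the reactant and the product, each at its lowest located minimum. The first two single-point levels give a -35.9 kcal/mol reaction energy at B3LYP/6-31G(d)//B3LYP-D3(BJ)/def2-SVP in the gas phase, in electronic energy, between the reactant and the product, each at its lowest located minimum and a -38.0 kcal/mol reaction energy at B3LYP-D3(BJ)/6-31G(d)//B3LYP-D3(BJ)/def2-SVP in the gas phase, in electronic energy, between the reactant and the product, each at its lowest located minimum. The remaining levels give a -32.5 kcal/mol reaction energy at B3LYP-D3(BJ)/def2-TZVP//B3LYP-D3(BJ)/def2-SVP in the gas phase, in electronic energy, between the reactant and the product, each at its lowest located minimum, a -46.1 kcal/mol reaction energy at ωB97X-D/def2-SVP//B3LYP-D3(BJ)/def2-SVP in the gas phase, in electronic energy, between the reactant and the product, each at its lowest located minimum and a -41.3 kcal/mol reaction energy at ωB97X-D/def2-TZVP//B3LYP-D3(BJ)/def2-SVP in the gas phase, in electronic energy, between the reactant and the product, each at its lowest located minimum.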